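In `Brc1ccc(C[C:8]#[CH:7])cc1.C[B:4](Cl)[Cl:6]>>C[B:4](Cl)/[CH:7]=[C:8](/Cc1ccc(Br)cc1)[Cl:6]` the bonds to be made are C7-B4 and C8-Cl6, and the bond to be broken is B4-Cl6. The step drawn here, read from left to right, is a haloboration of an alkyne, boron and the halogen adding to one side over four centres.

What are the two molecules? The alkyne `[CH:7]#[C:8]Cc1ccc(Br)cc1` is terminal: C7 is its end carbon and bears one hydrogen, and C8 bears a methylene group, which links it to a benzene ring with a bromine para to that methylene. The borane `C[B:4](Cl)[Cl:6]` is three-coordinate: B4 bears a methyl group and two chlorines, and Cl6 is one of those two.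

Which end of the alkyne takes which atom? B4 joins the terminal carbon C7, and Cl6 joins the internal carbon C8, the one with the methylene group.

What is new in the product `C[B:4](Cl)/[CH:7]=[C:8](\[Cl:6])Cc1ccc(Br)cc1`? C7-C8, a triple bond in the alkyne, is a double bond there. C7 now bears boron and hydrogen, C8 bears chlorine and the methylene group, and B4 bears C7, its methyl group and the remaining chlorine.

The geometries come from B3LYP-D3(BJ)/def2-SVP; the barriers, electronic energies in the gas phase, count from the separated molecules. This step's barrier is 17.3 kcal/mol at B3LYP/def2-SVP and 8.9 kcal/mol at B3LYP-D3(BJ)/def2-SVP: it moves by -8.4 kcal/mol. Over 53 steps of the class, computed alike, that change has a median of -8.0 kcal/mol; its middle eight tenths run from -10.4 kcal/mol to -6.1 kcal/mol: this step lies inside that span. What carries over to a next step computed alike is the barrier at B3LYP/def2-SVP plus the class's median, with an allowance of 2.4 kcal/mol, as an estimate of the barrier at B3LYP-D3(BJ)/def2-SVP: the sum lay that near in eight of ten or more of the steps counted. This step's own barriers, 17.3 kcal/mol at B3LYP/def2-SVP and 8.9 kcal/mol at B3LYP-D3(BJ)/def2-SVP, differ by 8.4 kcal/mol; once the median is added the distance is 0.4 kcal/mol (the sum: 9.3 kcal/mol): within the allowance. This step is itself among the 53 steps counted.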